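`[RhH2+:7]<-1<-2(<-[P:8](C(C)C)(CC[P:5]2(C(C)C)C(C)C)C(C)C)(<-[OH:1]C)<-[CH2:2]=[CH:3]1c1c2n(cnc2nc[n:6]1)Cc1ccccc1`

On both sides of this step the benzyl group sits on its ring nitrogen of the purine, C3 carries that purine, and Rh7 keeps an unnamed hydrogen along with P5 and P8, which share one chelate ring. Here is the step, and you can read the surroundings of the metal off it: `[RhH2+:7]<-1<-2(<-[P:8](C(C)C)(CC[P:5]2(C(C)C)C(C)C)C(C)C)(<-[OH:1]C)<-[CH2:2]=[CH:3]1c1c2n(cnc2nc[n:6]1)Cc1ccccc1>>[RhH+:7]<-1(<-[OH:1]C)(<-[P:8](CC[P:5]1(C(C)C)C(C)C)(C(C)C)C(C)C)[C@@H:3]([CH3:2])c1[n:6]cnc2c1n(cn2)Cc1ccccc1`. The step is a hydride shift from a cationic rhodium dihydride to the end carbon of a bound alkene. What sits on the metal? At the start Rh7 bears bis(diisopropylphosphino)ethane and methanol. At the start the alkene is already lined up with the bond from Rh7 to H7. Where do the figures in this account come from? The source of the structures and energies is the neural network potential OrbMol v2. The whole is a singly charged cation, computed without a counterion. Forms with the ligands rearranged were not computed.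

A forecaster saw the drawing, the type of step and a note on the start, and no number. It took Rh7 for a crowded, electron-poor centre and sent H7 to C2 while the metal stayed on C3, the carbon bearing the electron-withdrawing ring. Against this it weighed the new secondary alkyl, which pushed that ring toward the isopropyl groups. It still judged the barrier small, reasoning that little reorganisation was needed, that a migrating hydrogen made no directional demand, and that the cationic metal made the alkene electrophilic. It placed the saddle point early to middle and thought the bond from Rh7 to H7 stretched only a little there. For the energy balance it set the new carbon-hydrogen and metal-alkyl bonds against the lost metal-hydride bond and alkene hold, and it noted the open site left behind. It allowed a weak agostic contact from the new methyl group, slight help from N6 through a strained chelate, and a tilt of methanol, and it settled on moderate exothermicity.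

Now open the calculation and follow the atoms one at a time. C2-H7 forms while Rh7-H7 and Rh7-C2 turn into an agostic contact. Rh7-H7 is 1.62 Å in the transition state, against 1.57 Å at the start and 1.90 Å at the end. On Rh7-H7 at the saddle the forecaster said 1.68 Å, which is 0.06 Å too long. C2-H7 is 1.17 Å at the end. Though it is not drawn, at the end H7 and C2 are still held by Rh7, an agostic contact. No length is given for C2-H7 at the transition state, where the method is less certain. Next, watch the frame around the moving hydrogen. At the start Rh7-C2 is 2.24 Å, at the transition state 2.23 Å, at the end 2.36 Å. At the start C3-C2 is 1.39 Å, at the transition state 1.43 Å, at the end 1.50 Å. At the saddle point Rh7-C3 is 2.18 Å, at the end 2.09 Å. The chelate takes part as well. Rh7-P8 goes from 2.38 Å through 2.33 Å at the saddle point to 2.23 Å. Rh7-P5 is 2.31 Å in the transition structure, against 2.28 Å at the start and 2.36 Å at the end. And the methanol? The contact H1···N6 comes to 1.6 Å in the transition structure, against 1.7 Å at the start and 1.6 Å at the end.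

Then come the energies. OrbMol v2 approximates ωB97M-V/def2-TZVPD; a small network trained at that level on similar steps corrected the electronic energies. What does the climb cost you? The scale is gas-phase electronic energy, from the starting minimum. This step has a barrier of 2.7 kcal/mol. The barrier comes from a single starting conformer. The guess for the barrier, 5.0 kcal/mol, came out 2.3 kcal/mol too high. You also read an activation barrier of 7.3 kcal/mol for the way back. The end lies 4.6 kcal/mol below the start. On the end minus the start the forecaster named -9.0 kcal/mol, which is 4.4 kcal/mol too low. In one direction, forward or back, the barrier lies near the method's error. The electronic energies hold no zero-point energy, and a hydrogen moves in this step.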